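Take the bonds that have to be made and broken in `FC(F)(F)/[C:9](=[CH:7]\CCCC[CH:4]=[CH2:2])[CH:6]=[CH2:8]>>FC(F)(F)[C:9]1=[CH:6][CH2:8][CH2:2][C@H:4]2CCCC[C@H:7]21`. Two bonds form, C7-C4 and C8-C2. No atom leaves the molecule, and the remaining changes are changes of order: C7-C9 drops to a single bond, C6-C8 drops to a single bond, C4-C2 drops to a single bond, and C9-C6 rises to a double bond. Count the double bonds as a check: you start with three and finish with one.

What are you looking at on the left? Read the chain from one end. C8 is a methylene end, doubly bonded to C6; C6 is singly bonded to C9; C9 is doubly bonded to C7. That is a diene, running C8, C6, C9, C7, with the trifluoromethyl group on C9, one of its inner carbons. From C7 a chain of four methylene groups runs to C4, and C4 is doubly bonded to C2, the other methylene end. The alkene and the diene belong to one molecule, and this is an intramolecular Diels-Alder reaction.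

Where do the new bonds put the atoms? Each end of the diene is joined to one end of the alkene: C7 to C4, C8 to C2. What ring does that make? Walk round it: C7, C9, C6, C8, C2, C4 and back to C7, six atoms. In the product, `FC(F)(F)[C:9]1=[CH:6][CH2:8][CH2:2][C@H:4]2CCCC[C@@H:7]12`, the one remaining double bond stands between C9 and C6, and the trifluoromethyl group stays on C9. The four methylene groups, with C4 and C7, make a second six-membered ring, and the two rings share the new bond between C7 and C4. Both of these carbons carry one hydrogen and are drawn with a defined configuration. The reactant holds no ring at all; the product holds two.

How high is the pass between these two structures?

Energies are electronic, at B3LYP-D3(BJ)/def2-SVP; the barrier is counted from the minimum at the reactant end of the path; each number in a solvent rests on single points at the gas-phase geometries and is set against the gas phase; 0.5 kcal/mol or less counts as about the same. For this saddle point the calculation finds a barrier of 12.8 kcal/mol in the gas phase. With the conductor-like model, acetonitrile leaves the barrier unchanged to the tenth of a kcal/mol; toluene raises it by 0.1 kcal/mol: both count as about the same as in the gas phase. With SMD, acetonitrile lowers the barrier by 0.2 kcal/mol; toluene lowers it by 0.1 kcal/mol: both count as about the same as in the gas phase. Which of the two continuum models is used, the conductor-like one or SMD, moves the barrier by no more than 0.5 kcal/mol for either solvent. Charges are IAO charges. The labelled atoms are, as drawn, the diene carbons C8, C6, C9 and C7 and the alkene carbons C4 and C2, and at them C7-C4 and C8-C2 form, C9-C6 rises to a double bond, and C7-C9, C6-C8 and C4-C2 each drop to a single bond. The labelled atoms bear about as much charge, whatever its sign, at the transition state as at the reactant end of the path. In every 100 steps computed alike whose labelled atoms bear about as much charge, signs aside, at the transition state, acetonitrile in the conductor-like model lowers the barrier in 47, raises it in 18 and leaves it about the same in 35: this step belongs to the 35 with about the same barrier; in SMD acetonitrile leaves this step's barrier about the same.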